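A: Read the ring first. Each starting structure, `COC(OC)[C@@:7]1(C)[CH:1]=[CH:3][CH2:2][S:9]1(=O)=O` or `COC(OC)[C@:7]1(C)[CH:1]=[CH:3][CH2:2][S:9]1(=O)=O`, holds a five-membered ring of four carbons and one sulfur. S9 carries two oxygens and is bonded to C7 and C2. C7 also bears a methyl group and a dimethoxymethyl group, and it is bonded to C1. C2 is a methylene end bonded to C3, and C1 and C3 share the ring double bond.

B: Do the two structures differ anywhere but at C7?

A: Nowhere else. As drawn they are mirror images, with opposite handedness at C7, but either enantiomer can take either of the two paths.

B: Which bonds change on each path?

A: The same ones. C7-S9 breaks and C2-S9 breaks, and sulfur dioxide leaves. C7-C1 rises to a double bond, C3-C2 rises to a double bond, and C1-C3 drops to a single bond.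

B: What tells the two paths apart, then?

A: The geometry of the diene at C7-C1. The E-alkene path gives `C=C/C=C(\C)C(OC)OC`, and the Z-alkene path gives `C=C/C=C(/C)C(OC)OC`, each beside sulfur dioxide.

B: What would one look for from the structures alone?

A: The forecaster mistakenly reasoned that C7 and C2 would turn in the same sense as the ring opens, whereas thermal loss of sulfur dioxide from such a ring is disrotatory and turns them in opposite senses. It reasoned that one group on C7 would then swing inward toward the inner hydrogen on C2. On the E-alkene path the methyl group would go inward and the dimethoxymethyl group outward. On the Z-alkene path those two roles would be swapped. The forecaster judged that the dimethoxymethyl group would tolerate the inward position much worse than the methyl group. The forecaster reasoned that mirror-image reactants would share one energy and that the comparison would come down to the transition states. The forecaster expected that the E-alkene path would have the lower barrier. The forecaster judged that this inward penalty would fix the size of the gap. Unless something else is named, an energy here is an electronic energy at ωB97M-V/def2-TZVP on geometries from B3LYP-D3(BJ)/def2-SVP in the gas phase, and a barrier is counted from the reactant at its lowest located minimum. On the ordering of the two paths, the blind forecast that the E-alkene path would have the lower barrier holds: the barrier in electronic energy above the reactant at its lowest located minimum at ωB97M-V/def2-TZVP//B3LYP-D3(BJ)/def2-SVP in the gas phase on the E-alkene path, 36.0 kcal/mol, is lower than that on the Z-alkene path, 37.9 kcal/mol. The blind forecast of 2.5 kcal/mol for the gap by which the E-alkene path would lie below the other, both barriers taken in electronic energy above the reactant at its lowest located minimum at ωB97M-V/def2-TZVP//B3LYP-D3(BJ)/def2-SVP in the gas phase, came out 0.6 kcal/mol too large, which counts as a hit.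

B: Where does the calculation leave the pair?

A: The E-alkene path is favoured over the Z-alkene path, of the paths computed, and the barrier in electronic energy above the reactant at its lowest located minimum at ωB97M-V/def2-TZVP//B3LYP-D3(BJ)/def2-SVP in the gas phase of the E-alkene path lies 1.9 kcal/mol below that of the Z-alkene path.

B: And the two barriers at the level of the geometries?

A: The barrier in electronic energy above the reactant at its lowest located minimum at B3LYP-D3(BJ)/def2-SVP in the gas phase on the Z-alkene path, 22.7 kcal/mol, and that on the E-alkene path, 22.0 kcal/mol, are about the same.

B: What about the two ends of the reaction, with the products apart?

A: The reaction energy in electronic energy between the separate, relaxed molecules of the two sides at ωB97M-V/def2-TZVP//B3LYP-D3(BJ)/def2-SVP in the gas phase on the E-alkene path, 17.5 kcal/mol, is lower than that on the Z-alkene path, 18.7 kcal/mol.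

B: Now the transition states themselves. What do the two have in common?

A: By bond order is meant the Wiberg bond order in the IAO basis, at B3LYP-D3(BJ)/def2-SVP. The transition state is central in both paths, and the two paths are about the same in the mean share of their change in bond order that the two breaking bonds have made and the synchronicity, all at the transition state.

B: Then look at the two breaking bonds one at a time. Start with C7-S9, the bond to the carbon with the two groups.

A: The share of its change in bond order that C7-S9 has made at the Z-alkene transition state, 54%, is smaller than that at the E-alkene transition state, 63%.

B: Now C2-S9, the bond to the methylene end.

A: The share of its change in bond order that C2-S9 has made at the E-alkene transition state, 49%, is smaller than that at the Z-alkene transition state, 66%.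

B: Does the barrier go along with the share of change in C2-S9 at the transition state?

A: In this pair the lower barrier in electronic energy above the reactant at its lowest located minimum at ωB97M-V/def2-TZVP//B3LYP-D3(BJ)/def2-SVP in the gas phase goes with the smaller share of its change in bond order that C2-S9 has made at the transition state.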